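Which groups sit on the reacting atoms? The drawing is `CS[C:4](=[S:1])[O:3][CH2:5]/[CH:2]=[CH:8]/F>>CS[C:4]([S:1][C@H:8](F)[CH:2]=[CH2:5])=[O:3]`. On the left, C4 carries a methylthio group, a double bond to S1 and a single bond to O3. O3 is tied to the methylene carbon C5, C5 to C2, and C2 is doubly bonded to C8, which bears the fluorine. On the right, the fluorine is still on C8, but C8 is now bonded to S1, and C2 and C5 form a terminal double bond. What must change to get from one side to the other? S1-C8 forms and O3-C5 breaks. C4-O3 rises to a double bond and S1-C4 drops to a single bond. C5-C2 rises to a double bond and C2-C8 drops to a single bond. The step drawn here, read from left to right, is a [3,3] rearrangement of an O-allylic thiono compound to the S-allylic thiolo compound, drawn as one step.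

What was actually located? The saddle point and the minima on both sides were optimised at B3LYP-D3(BJ)/def2-SVP, and at the saddle point the reacting atoms form a ring of six atoms, in a boat shape. Every other level here is a single point on those geometries. Two questions stay open. How high is the barrier at the level of the geometry? And what number does each other level give for the barrier and the reaction energy?

The setting, unless another is named: electronic energy, B3LYP-D3(BJ)/def2-SVP, the gas phase, with a barrier measured from the reactant at its lowest located minimum. For the first question, the calculation finds a 25.5 kcal/mol barrier above the reactant at its lowest located minimum, in electronic energy at B3LYP-D3(BJ)/def2-SVP in the gas phase. The two ends of the step show a reaction energy of -9.6 kcal/mol between the reactant and the product, each at its lowest located minimum, in electronic energy at B3LYP-D3(BJ)/def2-SVP in the gas phase.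

Now the basis set: what comes out at B3LYP-D3(BJ)/6-31G(d)? The answer is a 24.4 kcal/mol barrier above the reactant at its lowest located minimum, in electronic energy at B3LYP-D3(BJ)/6-31G(d)//B3LYP-D3(BJ)/def2-SVP in the gas phase. In electronic energy in the gas phase, the change from B3LYP-D3(BJ)/def2-SVP to B3LYP-D3(BJ)/6-31G(d)//B3LYP-D3(BJ)/def2-SVP lowers the barrier, counted from the reactant at its lowest located minimum, by 1.1 kcal/mol. The ends of the step show a reaction energy of -9.2 kcal/mol between the reactant and the product, each at its lowest located minimum, in electronic energy at B3LYP-D3(BJ)/6-31G(d)//B3LYP-D3(BJ)/def2-SVP in the gas phase.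

And with that basis set at B3LYP/6-31G(d)? Here the saddle point stands at a 25.8 kcal/mol barrier above the reactant at its lowest located minimum, in electronic energy at B3LYP/6-31G(d)//B3LYP-D3(BJ)/def2-SVP in the gas phase. In electronic energy in the gas phase, the change from B3LYP-D3(BJ)/def2-SVP to B3LYP/6-31G(d)//B3LYP-D3(BJ)/def2-SVP moves the barrier, counted from the reactant at its lowest located minimum, by 0.3 kcal/mol: the two values count as about the same. For the two ends there is a reaction energy of -10.0 kcal/mol between the reactant and the product, each at its lowest located minimum, in electronic energy at B3LYP/6-31G(d)//B3LYP-D3(BJ)/def2-SVP in the gas phase.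

Three levels remain, each a different functional on one shared basis set. What does PBE0-D3(BJ)/def2-TZVP say? It has a 27.2 kcal/mol barrier above the reactant at its lowest located minimum, in electronic energy at PBE0-D3(BJ)/def2-TZVP//B3LYP-D3(BJ)/def2-SVP in the gas phase. In electronic energy in the gas phase, the change from B3LYP-D3(BJ)/def2-SVP to PBE0-D3(BJ)/def2-TZVP//B3LYP-D3(BJ)/def2-SVP raises the barrier, counted from the reactant at its lowest located minimum, by 1.7 kcal/mol. Its figure for the ends is a reaction energy of -12.1 kcal/mol between the reactant and the product, each at its lowest located minimum, in electronic energy at PBE0-D3(BJ)/def2-TZVP//B3LYP-D3(BJ)/def2-SVP in the gas phase.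

What of ωB97X-D/def2-TZVP? The calculation arrives at a 30.6 kcal/mol barrier above the reactant at its lowest located minimum, in electronic energy at ωB97X-D/def2-TZVP//B3LYP-D3(BJ)/def2-SVP in the gas phase. In electronic energy in the gas phase, the change from B3LYP-D3(BJ)/def2-SVP to ωB97X-D/def2-TZVP//B3LYP-D3(BJ)/def2-SVP raises the barrier, counted from the reactant at its lowest located minimum, by 5.1 kcal/mol. The ends stand at a reaction energy of -12.1 kcal/mol between the reactant and the product, each at its lowest located minimum, in electronic energy at ωB97X-D/def2-TZVP//B3LYP-D3(BJ)/def2-SVP in the gas phase.

That leaves M06-2X/def2-TZVP. For the ends of the step it has a reaction energy of -10.4 kcal/mol between the reactant and the product, each at its lowest located minimum, in electronic energy at M06-2X/def2-TZVP//B3LYP-D3(BJ)/def2-SVP in the gas phase. For the saddle point it has a 32.2 kcal/mol barrier above the reactant at its lowest located minimum, in electronic energy at M06-2X/def2-TZVP//B3LYP-D3(BJ)/def2-SVP in the gas phase. In electronic energy in the gas phase, the change from B3LYP-D3(BJ)/def2-SVP to M06-2X/def2-TZVP//B3LYP-D3(BJ)/def2-SVP raises the barrier, counted from the reactant at its lowest located minimum, by 6.7 kcal/mol.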